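On the left of `C[C:7](CF)=[O+:2][BH3-:8]>>C[C@H:7](CF)[O:2][BH2:8]`, C7 carries a methyl group and a fluoromethyl group and stands double-bonded to O2, which bears a formal positive charge and is bound to B8. B8 bears a formal negative charge and three hydrogens, one of them H8. As drawn, from left to right, this step is a hydride shift from boron to carbon in the Lewis adduct of a borane and a carbonyl compound. The new bond H8-C7 forms, B8-H8 breaks and C7-O2 drops to a single bond.

What should such a step cost? From the structures one would expect the positive oxygen to make C7 strongly electrophilic. The forecaster reasoned that the methyl group should slow the shift slightly and that the fluorine should make C7 a better hydride acceptor. It also reasoned that the fluorine should weaken the bond from oxygen to boron and so shorten the climb. The forecaster expected the short path of the hydride to keep the step easy. It concluded that the barrier should lie somewhat below that of an unactivated ketone.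

What should the step release? The forecaster reasoned that a weak dative contact would become a strong covalent boron-oxygen bond and that a carbon-hydrogen bond would replace a boron-hydrogen bond. It also expected the charge separation to vanish, with the lost carbon-oxygen pi bond as the main cost. It judged that the reaction energy should be strongly negative.

How high is the climb in the calculation? Energies are given in electronic energy at ωB97M-V/def2-TZVP//B3LYP-D3(BJ)/def2-SVP in the gas phase, unless something else is named, and a barrier is counted from the reactant at its lowest located minimum. The saddle point stands at a barrier of 14.9 kcal/mol in electronic energy above the reactant at its lowest located minimum at ωB97M-V/def2-TZVP//B3LYP-D3(BJ)/def2-SVP in the gas phase. The blind forecast of 11.0 kcal/mol for the barrier in electronic energy above the reactant at its lowest located minimum at ωB97M-V/def2-TZVP//B3LYP-D3(BJ)/def2-SVP in the gas phase was 3.9 kcal/mol too low.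

What happens to that number in other kinds of energy? Zero-point energy is the vibrational energy that a molecule keeps even at absolute zero. Including it gives a barrier of 13.8 kcal/mol in electronic energy with zero-point energy above the reactant at its lowest located minimum at ωB97M-V/def2-TZVP//B3LYP-D3(BJ)/def2-SVP in the gas phase. Going from electronic energy to electronic energy with zero-point energy at B3LYP-D3(BJ)/def2-SVP in the gas phase lowers the barrier, counted from the reactant at its lowest located minimum, by 1.1 kcal/mol. Enthalpy brings a barrier of 13.8 kcal/mol in enthalpy above the reactant at its lowest located minimum at ωB97M-V/def2-TZVP//B3LYP-D3(BJ)/def2-SVP in the gas phase. Free energy then puts the saddle point at a barrier of 13.7 kcal/mol in free energy (harmonic, 1 atm) above the reactant at its lowest located minimum at ωB97M-V/def2-TZVP//B3LYP-D3(BJ)/def2-SVP in the gas phase. Going from electronic energy to free energy (harmonic, 1 atm) at B3LYP-D3(BJ)/def2-SVP in the gas phase lowers the barrier, counted from the reactant at its lowest located minimum, by 1.2 kcal/mol. The treatment of the low modes yields a barrier of 14.0 kcal/mol in free energy (low modes after Grimme, 1 atm) above the reactant at its lowest located minimum at ωB97M-V/def2-TZVP//B3LYP-D3(BJ)/def2-SVP in the gas phase. Going from electronic energy to free energy (low modes after Grimme, 1 atm) at B3LYP-D3(BJ)/def2-SVP in the gas phase moves the barrier, counted from the reactant at its lowest located minimum, by 0.9 kcal/mol, which counts as about the same. The other standard state gives a barrier of 13.7 kcal/mol in free energy (harmonic, 1 M) above the reactant at its lowest located minimum at ωB97M-V/def2-TZVP//B3LYP-D3(BJ)/def2-SVP in the gas phase. With the low modes treated, that standard state gives a barrier of 14.0 kcal/mol in free energy (low modes after Grimme, 1 M) above the reactant at its lowest located minimum at ωB97M-V/def2-TZVP//B3LYP-D3(BJ)/def2-SVP in the gas phase.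

What do other levels give on the same structures? On the geometries optimised at B3LYP-D3(BJ)/def2-SVP, the saddle point's and those of the minima on both sides, the barrier in electronic energy above the reactant at its lowest located minimum in the gas phase comes to 16.9 kcal/mol at B3LYP-D3(BJ)/def2-SVP, 16.5 kcal/mol at PBE0-D3(BJ)/def2-SVP, 14.9 kcal/mol at ωB97X-D/6-311+G(d,p) and 14.9 kcal/mol at ωB97M-V/def2-TZVP. Set against the geometry's own level, in electronic energy in the gas phase, the change from B3LYP-D3(BJ)/def2-SVP to PBE0-D3(BJ)/def2-SVP//B3LYP-D3(BJ)/def2-SVP moves the barrier, counted from the reactant at its lowest located minimum, by 0.4 kcal/mol, which counts as about the same. For the remaining functional, in electronic energy in the gas phase, the change from B3LYP-D3(BJ)/def2-SVP to ωB97X-D/6-311+G(d,p)//B3LYP-D3(BJ)/def2-SVP lowers the barrier, counted from the reactant at its lowest located minimum, by 2.0 kcal/mol.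

Where does the step lead? The path ends with a reaction energy in electronic energy between the minima at the two ends of the path at ωB97M-V/def2-TZVP//B3LYP-D3(BJ)/def2-SVP in the gas phase that comes to -36.4 kcal/mol. The geometry's own level has a reaction energy in electronic energy between the minima at the two ends of the path at B3LYP-D3(BJ)/def2-SVP in the gas phase that comes to -35.9 kcal/mol. The calculation also holds a reaction energy in electronic energy between the separate, relaxed molecules of the two sides at ωB97M-V/def2-TZVP//B3LYP-D3(BJ)/def2-SVP in the gas phase that comes to -35.3 kcal/mol. The blind forecast of -32.0 kcal/mol for the reaction energy in electronic energy between the separate, relaxed molecules of the two sides at ωB97M-V/def2-TZVP//B3LYP-D3(BJ)/def2-SVP in the gas phase was 3.3 kcal/mol too high.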